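Look at what is on the board today: `CC[S@:5](=O)[O:4][CH2:9][C:1]#[C:8]C1CCC1>>CC[S:5](=O)(=[O:4])[C:8](C1CCC1)=[C:1]=[CH2:9]`. Start on the left. S5 carries an ethyl group and a doubly bonded oxygen, and its third neighbour is O4. O4 sits on the methylene carbon C9, C9 is joined to C1, and C1 is triple-bonded to C8, which bears a cyclobutyl group. Now go to the right. S5 has kept its ethyl group and its doubly bonded oxygen, but it is now attached to C8, and C8, C1 and C9 form the allenyl unit.

The step drawn here, read from left to right, is a [2,3] rearrangement of a propargyl sulfinate to an allenyl sulfone.

What has to change? One bond forms, C8-S5, and one breaks, C9-O4. As drawn, O4-S5 rises to a double bond, C1-C9 rises to a double bond, and C8-C1 goes from triple to double.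

Here are the terms we will use: by bond order is meant the Wiberg bond order in the IAO basis, by charge the IAO charge, at B3LYP-D3(BJ)/def2-SVP.

With those in hand, you can put the open questions. Which of the two bonds has come further at the transition state? What happens to the charge on O4 and S5? How high is the climb, and where does the step end?

Take the transition state, where the reacting atoms form a ring of five atoms. The optimised structure has 2.39 Å for C8-S5 and 2.01 Å for C9-O4 at the transition state. Hold those against C8-S5 measuring 1.83 Å at the product end of the path and C9-O4 measuring 1.44 Å at the reactant end of the path. The same two bonds show a C8-S5 bond order of 0.28 at the transition state and a C9-O4 bond order of 0.38.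

How far has each come? C8-S5 stands at 38% of its change in bond order, and C9-O4 stands at 60% of its change in bond order. Along the path C8-S5 lags behind C9-O4.

Where between reactant and product does this point lie? This is a central transition state: on average the two forming and breaking bonds stand at 49% of their change in bond order at the transition state. And how does the path run? Along the path the bonds change in one stage, with a synchronicity of 0.78 at the transition state.

Now the charges. O4 goes from -0.57 e on O4 at the reactant end of the path to -0.75 e on O4 at the transition state. Its partner S5 goes from 1.22 e on S5 at the reactant end of the path to 1.46 e on S5 at the transition state.

That leaves the energy, and you need the convention for it: here the level is ωB97M-V/def2-TZVP//B3LYP-D3(BJ)/def2-SVP in the gas phase, energies are told in free energy (low modes after Grimme, 1 atm) and a barrier is measured from the reactant at its lowest located minimum, save where something else is named.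

How high is the climb? The calculation gives a 33.8 kcal/mol barrier in free energy (low modes after Grimme, 1 atm) above the reactant at its lowest located minimum at ωB97M-V/def2-TZVP//B3LYP-D3(BJ)/def2-SVP in the gas phase.

And where does the step end? It ends at a reaction energy of -11.9 kcal/mol in free energy (low modes after Grimme, 1 atm) between the reactant and the product, each at its lowest located minimum at ωB97M-V/def2-TZVP//B3LYP-D3(BJ)/def2-SVP in the gas phase.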